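What is this step, `C[C:8](=O)[C:9](N)=O.CO[CH:2]=[CH2:4]>>CO[CH:2]([C:9](N)=O)[CH2:4][C:8](C)=O`? The forecaster thought of an alkene inserting itself into a carbon-carbon single bond.

Read the drawing with me. Partner A is `C[C:8](=O)[C:9](N)=O`, which bears C8 and C9, and partner B is `[CH2:4]=[CH:2]OC`, which bears C2 and C4. In partner A, C8 is the ketone carbon with its methyl group, C9 is the amide carbon, and C9-C8 joins them. In partner B, C2 carries the methoxy group and C4 is the methylene end. You can read the changes off the two sides yourself: C2-C9 and C4-C8 form, C9-C8 breaks, and C2-C4 drops to a single bond. Nothing is lost from either molecule, and the product is one open chain. At the transition state these atoms make a ring of four atoms.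

So how did the reasoning go on from that drawing? The forecaster argued that a four-centre step of this family would be disfavoured as a thermal concerted process. Which end should attack which? The forecaster reasoned that the methoxy group on C2 would make C4 the nucleophilic end. The forecaster judged that C8 would be the more electrophilic of the two carbonyl carbons. C4 should therefore attack C8 first, and C2 would take on oxocarbenium character. C9 was then expected to migrate to C2 like an acyl group moving to a cationic centre.

What should that give you at the saddle point? C4-C8 should already be short there, and C2-C9 should still be long. The forecaster gave a length for each of these two bonds. The forecaster reasoned that a leading bond well formed, a trailing bond still distant and a breaking bond partly gone would put the transition state near the middle of the path.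

And the cost? The forecaster reasoned that two pi systems would have to reorganise and a strong sigma bond would have to break with no relief to pay for it. The forecaster inferred a figure for the barrier from that cost.

Now you turn to the calculation, and you begin with the height of the climb. Barriers are counted from the separated molecules; unless something else is named they are given in electronic energy, in the gas phase, at ωB97M-V/def2-TZVP//B3LYP-D3(BJ)/def2-SVP. The geometry level offers a barrier in electronic energy above the separated molecules at B3LYP-D3(BJ)/def2-SVP in the gas phase that comes to 45.4 kcal/mol. The figure to carry forward is a barrier in electronic energy above the separated molecules at ωB97M-V/def2-TZVP//B3LYP-D3(BJ)/def2-SVP in the gas phase that comes to 49.1 kcal/mol. The blind forecast of 52.0 kcal/mol for the barrier in electronic energy above the separated molecules at ωB97M-V/def2-TZVP//B3LYP-D3(BJ)/def2-SVP in the gas phase lies 2.9 kcal/mol over the calculated value.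

What does each molecule pay to reach the saddle point? Partner A is charged an electronic distortion energy of partner A of 57.1 kcal/mol at B3LYP-D3(BJ)/def2-SVP in the gas phase. Next comes an electronic distortion energy of partner B of 18.9 kcal/mol at B3LYP-D3(BJ)/def2-SVP in the gas phase. Then you meet an electronic interaction energy of -30.7 kcal/mol between the two distorted partners at the transition state at B3LYP-D3(BJ)/def2-SVP in the gas phase.

Now the geometry, and you need a yardstick for it. The finished bonds of the product have C2-C9 measuring 1.54 Å at the product end of the path and C4-C8 measuring 1.53 Å. Take the contact between C2 and C9 at the saddle point: the optimised structure has C2-C9 measuring 2.32 Å at the transition state. The forecast of 2.30 Å for C2-C9 is 0.02 Å shorter than the calculated value and counts as a hit. Move to the other new bond, where the calculation places C4-C8 measuring 1.60 Å. The forecast of 2.02 Å for C4-C8 is 0.42 Å longer than the calculated value. And the bond that has to go? It sets out with C9-C8 measuring 1.55 Å at the reactant end of the path and stands at the saddle point with C9-C8 measuring 1.91 Å at the transition state.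

Two more measures now enter, so you need their definitions. By bond order is meant the Wiberg bond order in the IAO basis, by charge the IAO charge, at B3LYP-D3(BJ)/def2-SVP. Which way does charge go? The orbitals of the separated partners come in here: the gap from the HOMO of partner A to the LUMO of partner B at B3LYP-D3(BJ)/def2-SVP, 7.4 eV, is larger than the gap from the HOMO of partner B to the LUMO of partner A at B3LYP-D3(BJ)/def2-SVP, 4.3 eV. At the saddle point, partner A has taken up 0.39 e of charge at the transition state.

How far have the bonds come? The three bonds on the list carry a bond order of 0.81 for C4-C8 at the transition state, a bond order of 0.49 for C9-C8 and a bond order of 0.19 for C2-C9. The drawn double bond between the two partner B carbons has a bond order of 1.09 for C2-C4. Put on a common scale, C4-C8 has made 84% of its change in bond order. For the bond being broken, C9-C8 has made 45% of its change in bond order. At the other end of the ring, C2-C9 has made 20% of its change in bond order. At the transition state, C4-C8 is further along than C2-C9, and at the transition state, C4-C8 is further along than C9-C8. The calculation reports a synchronicity of 0.65 at the transition state. The path has a single stage. The three forming and breaking bonds have made 49% of their change in bond order on average at the transition state. The blind forecast that the transition state would be central holds: the saddle point is central.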